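A: The forecaster could see the structures, the bonds that change, the level, the medium and what was asked. It could see no number of the calculation.

B: What did those structures look like?

A: The step as drawn is `c1nccc(-c2nc3c(ccc(C(=O)[NH:9][CH:1]CN(c4ccccc4)CC)c3)[nH]2)c1.O=C([CH:3]=[CH2:4])OC>>[nH]1c2c(cc(C([NH:9][C@@H:1]([CH2:4][CH:3]C(=O)OC)CN(c3ccccc3)CC)=O)cc2)nc1-c1ccncc1`

A: As drawn, the step is an attack of a carbon radical on an alkene that carries an acceptor group.

B: Which bond forms?

A: C1-C4 forms, between the carbon that bears N9 and the terminal methylene of the methyl acrylate. In the product C3, beside the ester group, carries the unpaired electron.

B: How did the forecaster read the radical at C1?

A: The forecaster reasoned that the lone pair on N9 would stabilise the radical moderately and leave it clearly nucleophilic. The forecaster expected polar charge transfer to the electron-poor alkene to lower the barrier.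

B: What about the forming bond?

A: The forecaster thought that trading a pi bond for a sigma bond should release energy and give an early transition state with a long forming bond. The forecaster reasoned that a stabilised radical would make that bond slightly shorter than with a very reactive simple alkyl radical.

B: Did anything push the barrier the other way?

A: The forecaster argued that this large, polar substrate would hold the acrylate through weak contacts. The forecaster expected part of that attraction to be lost at the transition state, and that loss should raise the barrier.

B: Now the calculation. What stands behind its numbers?

A: The energies and geometries were computed with OrbMol v2 (a neural network potential). The scale is gas-phase electronic energy, from the two partners' complex.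

B: How high does the barrier lie?

A: The calculation arrives at a barrier of 7.1 kcal/mol. The blind guess of 8.0 kcal/mol for the barrier lies 0.9 kcal/mol over the calculated value. One arrangement and conformer of the partners was followed, and a lower one is not ruled out.

B: And the energy of the whole step?

A: The balance is a reaction energy of -16.8 kcal/mol, from the first minimum to the last.

B: Now the geometry. What does C4-C3 look like?

A: Side by side, C4-C3 shows C4-C3 of length 1.32 Å at the path's reactant end, a C4-C3 distance of 1.36 Å at the saddle and a C4-C3 distance of 1.48 Å at the product end.

B: And C1-N9?

A: The computed structures give C1-N9 of length 1.37 Å at the path's start, a C1-N9 distance of 1.37 Å at the transition state and a C1-N9 distance of 1.45 Å at the product end of the path.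

B: That leaves C1-C4.

A: The optimised structures have C1-C4 at 1.54 Å at the end of the path and a C1-C4 distance of 2.24 Å in the transition structure. The guess of 2.29 Å for C1-C4 is 0.05 Å longer than the calculated value. The potential aims to copy ωB97M-V with def2-TZVPD.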